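`C[C:7]#[N+:4][CH-:2]/[C:9](C)=[C:8](/c1ccccn1)[CH3:1]`

A methyl group sits on C7, and C8, next to the reacting C1, bears a pyridyl group bonded through the ring carbon beside the ring nitrogen: `C[C:7]#[N+:4][CH-:2]/[C:9](C)=[C:8](/c1ccccn1)[CH3:1]>>C/[CH:7]=[N:4]/[CH:2]=[C:9](/C)[C:8](c1ccccn1)=[CH2:1]`.

The step drawn here, read from left to right, is a [1,6] shift of hydrogen from a methyl group, cis to the dipole on the far carbon of the vinyl group, to the nitrile carbon of a C-vinyl nitrile ylide, giving a 2-azatriene.

What does the reactant hold? C7 is joined to N4 by a triple bond, and N4 bears the formal positive charge. C2, bonded to N4, bears the formal negative charge and one hydrogen. C2 is also bonded to C9, which holds a methyl group of its own and a double bond to C8. C1 is a methyl carbon, with H1 among its three hydrogens.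

Which bonds change? H1-C1 breaks and H1-C7 forms, as H1 passes from C1 to C7. C1-C8 rises to a double bond, C8-C9 drops to a single bond, and C9-C2 rises to a double bond.

What does the product hold? It carries no formal charges. C7 bears the former H1, its methyl group and a double bond to N4, and C1 is a methylene end.

As its zero a barrier has the reactant at its lowest located minimum; the geometries are those optimised in the gas phase, and a solvent model enters by single-point energies on them; all barriers rest on electronic energies from B3LYP-D3(BJ)/def2-SVP.

For this step a barrier of 11.7 kcal/mol in the gas phase stands beside one of 12.5 kcal/mol in a conductor-like polarizable continuum model of acetonitrile: a change of +0.8 kcal/mol.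

Taking the 166 counted steps of the class together, the median shift of the barrier is +1.2 kcal/mol; eight of ten lie between +0.8 kcal/mol and +1.5 kcal/mol; this step, itself not counted, lies at the lower edge of that span.

Should a further step of the class come up, to get the barrier in the conductor-like model of acetonitrile, add 1.2 kcal/mol to the one in the gas phase, the margin being 0.4 kcal/mol (so far does the span reach from its median); that margin is on the change of medium alone.

This step's barrier by the rule is 11.7 kcal/mol plus 1.2 kcal/mol, which is 12.9 kcal/mol, beside 12.5 kcal/mol computed in the conductor-like model of acetonitrile, and that leaves 0.4 kcal/mol, inside the margin; the barrier in the gas phase, left as it is, lies 0.8 kcal/mol from the value computed in the conductor-like model of acetonitrile.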